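Which bonds have to be made and broken between the labelled atoms of `[CH:1]#[N+:8][NH-:6].COC(=O)O[CH:9]=[CH2:4]>>COC(=O)O[C@@H:9]1[NH:6][N:8]=[CH:1][CH2:4]1`? Two bonds form, C1-C4 and N6-C9, and no bond breaks outright. The step drawn here, read from left to right, is a 1,3-dipolar cycloaddition of a nitrile imine to an alkene.

What is the nitrile imine here? It is `[CH:1]#[N+:8][NH-:6]`, a chain of three atoms: C1, N8 and N6. C1 carries one hydrogen and is joined to N8 by a triple bond as drawn. N8, the middle atom, has a formal positive charge. N6, at the other end of the chain, has a formal negative charge and carries one hydrogen. Hydrogen is the one substituent on C1 and on N6.

What is the alkene? It is `COC(=O)O[CH:9]=[CH2:4]`, vinyl methyl carbonate, with its double bond between C9 and C4. C4 is a methylene end, with two hydrogens. C9 carries one hydrogen and the carbonate group, which is attached through an oxygen atom. That oxygen leads to a carbonyl carbon, and the carbonyl carbon bears a methoxy group. The atoms of the carbonate group have no part in the list of changing bonds, and the group stands on C9 in the product as well.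

Which end meets which? C1 of the nitrile imine bonds to C4, the methylene end of the alkene. N6 bonds to C9, the carbon that bears the carbonate group.

What becomes of the multiple bonds? C4-C9 drops to a single bond. C1-N8, triple as drawn in the reactant, drops to a double bond. The formal charges on N8 and N6 are gone in the drawn product.

What does the product look like? It is `COC(=O)O[C@@H:9]1[NH:6][N:8]=[CH:1][CH2:4]1`, a pyrazoline with a ring of five atoms, running C9, N6, N8, C1, C4 and back to C9. C4 is now a methylene group between C9 and C1. C1 keeps its hydrogen, N6 keeps its hydrogen, and C9 is a stereocentre, drawn as one configuration, with the carbonate oxygen, N6, C4 and a hydrogen as its neighbours.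

What lies between the two ends of the path? At the saddle point the reacting atoms form a ring of five atoms. How far have C1-C4 and N6-C9 come by then, and where does this step stand among its like?

At B3LYP-D3(BJ)/def2-SVP in the gas phase: electronic energies, counted from the complex of the two partners; a bond's progress is the share made of its change in Wiberg bond order between the path's two ends. The step has a barrier of 12.0 kcal/mol and a reaction energy of -61.0 kcal/mol. At the saddle point C1-C4 measures 2.28 Å (bond order 0.28) and N6-C9 measures 2.44 Å (bond order 0.21).

The 273 steps of its class, computed alike, have a median of 23% for how far the two forming bonds have come at the saddle point, and eight of ten lie between 19% and 26%; here it is 23% on the mean: this step lies inside that span. Of these steps the half with a reaction energy of -56.0 kcal/mol or under has its saddle points at a median of 22%, the other half at 25%: in this class the bonds have come less far at the saddle points of the more downhill steps; this step is of the more downhill half. Its class beside two others computed alike, in the order of their median reaction energies; each gives that median and the median of how far the bonds have come at the saddle points: this step's own class, 273 steps: -56.0 kcal/mol, 23%; 2,117 steps of the kind a Claisen-type [3,3]-sigmatropic rearrangement of an allyl vinyl or allyl aryl ether, sulfide or amine: -16.3 kcal/mol, 44%; 34 steps of the kind a [2+2] cycloreversion of a beta-lactam to an alkene and an isocyanate: +13.8 kcal/mol, 66%. A next step of this step's class has 4 points to allow for around the class's median: eight of ten or more of its steps keep within that; less far the more downhill that next step is.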